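What becomes of these two molecules, atom by atom, when they join?

Start with the drawing: `Cl[C:7]([CH:5]=[CH2:9])=[CH2:3].O=C/[CH:6]=[CH:4]/C(F)(F)F>>O=C[C@H:6]1[CH2:3][C:7](Cl)=[CH:5][CH2:9][C@@H:4]1C(F)(F)F`.

The step drawn here, read from left to right, is a Diels-Alder reaction.

Take the left side and its diene, `[CH2:9]=[CH:5][C:7](=[CH2:3])Cl`, a chain of four carbons, C3, C7, C5 and C9, with C7-C3 and C5-C9 drawn as double bonds and C5-C7 drawn as a single bond. C3 and C9 are its two methylene ends, and these are the diene's reacting atoms. Chlorine sits on C7, right next to C3, while C5, next to C9, carries one hydrogen.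

Its partner is `O=C/[CH:6]=[CH:4]/C(F)(F)F`, with C4-C6 as its double bond. A formyl group sits on C6 and a trifluoromethyl group sits on C4, drawn trans across that bond, and each of the two carbons carries one hydrogen.

The right side holds one molecule, `O=C[C@H]1CC(Cl)=CC[C@@H]1C(F)(F)F`, a six-membered carbon ring with one double bond.

Two bonds form, C9-C4 and C3-C6. C7-C3, C5-C9 and C4-C6 each drop to a single bond, and C5-C7 rises to a double bond. C6 and C4 are drawn as stereocentres in the product.

Each reaction energy is taken between the separate, relaxed molecules of the two sides; both levels are run on one set of geometries, from B3LYP-D3(BJ)/def2-SVP; all energies are electronic energies in the gas phase.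

This step's reaction energy is -50.5 kcal/mol at B3LYP-D3(BJ)/def2-SVP and -40.7 kcal/mol at B3LYP-D3(BJ)/def2-TZVP; that is a shift of +9.8 kcal/mol.

In this class, with 4,069 steps counted, shifts run from +5.0 kcal/mol to +8.9 kcal/mol in eight cases of ten, with a median of +7.6 kcal/mol; among those counted, this step lies over that span.

As to a further step of the class, the class's rule gives that step's reaction energy at B3LYP-D3(BJ)/def2-TZVP as the one at B3LYP-D3(BJ)/def2-SVP plus 7.6 kcal/mol, with a margin of 2.6 kcal/mol (how far that span reaches from its median); that margin is on the change of level alone.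

Worked on this step, -50.5 kcal/mol plus 7.6 kcal/mol makes -42.9 kcal/mol; the calculation at B3LYP-D3(BJ)/def2-TZVP has -40.7 kcal/mol; the difference, 2.2 kcal/mol, is inside the margin; since the margin is the span's longer side, a step beyond the end nearer the median can still lie inside it. B3LYP-D3(BJ)/def2-TZVP puts this step's reaction energy too high: on the same geometries ωB97M-V/def2-TZVP gives -50.6 kcal/mol.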